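`C[c:8]1[n:2][n:7][cH:9][n:6][n:10]1.C[C:4]([N+](=O)[O-])=[CH2:3]`

C8-C3 and C9-C4 are the two bonds to be made in `C[c:8]1[n:2][n:7][cH:9][n:6][n:10]1.C[C:4]([N+](=O)[O-])=[CH2:3]>>C[C@@:8]12[N:2]=[N:7][C@@H:9]([N:6]=[N:10]1)[C@:4](C)([N+](=O)[O-])[CH2:3]2`, and every other change among the reacting atoms is one of bond order. As drawn, from left to right, this step is a Diels-Alder reaction of an azine with an alkene.

The azine is a six-membered ring of four nitrogen atoms and two carbon atoms, in the ring order C8, N2, N7, C9, N6, N10. C8 and C9 stand opposite each other across this ring, and they are the two ring atoms that take up the new bonds. C8 bears a methyl group and C9 bears a hydrogen atom. The nitrogen atoms form two bonded pairs, N2 with N7 and N6 with N10. In the alkene, C3 is a methylene end, while C4 carries both a methyl group and a nitro group, the latter bonded to C4 through its nitrogen atom. The new bonds pair the methylene end C3 with the methyl-bearing C8, and the doubly substituted C4 with the hydrogen-bearing C9.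

C3-C4 drops to a single bond. In the ring, C8-N2, C8-N10, N6-C9 and N7-C9 each drop to a single bond, and N2-N7 and N10-N6 each rise to a double bond. The product is bicyclic, with three six-membered rings: C8 and C9 are the bridgeheads, linked by two bridges of doubly bonded nitrogen atoms and by the carbon bridge C3-C4. C8 keeps its methyl group and C9 its hydrogen atom, and C4 now bears its methyl and nitro groups beside C3 and C9.

Counted from the separated molecules: electronic energies, gas phase, geometries from B3LYP-D3(BJ)/def2-SVP throughout. Between B3LYP/def2-SVP and B3LYP-D3(BJ)/def2-SVP this step's barrier moves by -10.8 kcal/mol: from 23.4 kcal/mol to 12.6 kcal/mol. The class's own record, 221 steps computed alike: a median move of -10.9 kcal/mol, eight of ten from -12.2 kcal/mol to -9.5 kcal/mol: this step lies inside that span. For a next step of this class computed alike: add the class's median to the barrier at B3LYP/def2-SVP and allow for 1.4 kcal/mol: so near the sum came to the barrier at B3LYP-D3(BJ)/def2-SVP in eight of ten or more of these steps. For this step too the sum came within the allowance: 12.5 kcal/mol, 0.1 kcal/mol from its barrier at B3LYP-D3(BJ)/def2-SVP.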